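`c1(CNC(=O)c2[c:2]([Cl:3])c(nn2C)CC)cnc(CC(C)(C)C)cc1.c1cc[n-:6]c1`

We have two bonds to deal with on this board, C2-N6 and C2-Cl3, and here is the step that holds them: `c1(CNC(=O)c2[c:2]([Cl:3])c(nn2C)CC)cnc(CC(C)(C)C)cc1.c1cc[n-:6]c1>>c1(ncc(cc1)CNC(=O)c1[c:2](c(nn1C)CC)-[n:6]1cccc1)CC(C)(C)C.[Cl-:3]`. C2-N6 forms and C2-Cl3 breaks. The step is an attack of an anionic nucleophile at a halogen-bearing aromatic carbon. Let us read what surrounds the reacting atoms. The substrate carries a five-membered ring with two neighbouring nitrogen atoms, one of which bears a methyl group. C2 is a carbon of that ring, and it bears Cl3. One ring neighbour of C2 bears an ethyl group; the other bears the carbonyl carbon of an amide. N6 is the ring nitrogen of the pyrrolide, and it carries the negative formal charge. So our questions are these. How long are C2-N6 and C2-Cl3 in the transition structure, and how far has each bond changed there? Which partner gives electrons? What is the barrier?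

Take the lengths, beginning with the bond that breaks: the computation finds C2-Cl3 of length 1.72 Å at the start of the path. Both bonds appear in one picture with a C2-N6 distance of 1.89 Å and C2-Cl3 at 1.84 Å at the saddle. For the bond that forms, we also have a C2-N6 length of 1.41 Å at the path's end. How far has each bond changed? To answer that, GFN2-xTB supplied the Wiberg bond orders and the charges. The optimised structure shows C2-N6 with a bond order of 0.44 in the transition structure and C2-Cl3 with a bond order of 0.83.

Now the electrons: which partner gives them? The pyrrolide has given up charge at the saddle point, and the substrate has taken up charge at the transition state.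

We turn to the height of the step. For the energies, gas-phase free energy (1 atm, 298 K, low modes after Grimme) is meant, measured from the complex of the two partners, save where noted. Energies and coordinates stem from a neural network potential named OrbMol v2. How high is it, then? The climb comes out as a barrier of 32.8 kcal/mol. And where do the products lie? They come with a -32.6 kcal/mol reaction energy, from start to end of the path, the products lying together as one complex. A single starting conformer lies behind the barrier. The potential was built to copy ωB97M-V/def2-TZVPD. To match DFT on similar steps, the energy of the saddle point was lowered by three tenths of a kcal/mol.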